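`O[C:1](O)=[CH2:7].C[C:2](N)=[O:8]`

Which bonds have to be made here, and which have to give up a bond order? Keep C2-C1, O8-C7, C1-C7 and C2-O8 in view as you read the reaction: `O[C:1](O)=[CH2:7].C[C:2](N)=[O:8]>>C[C@:2]1(N)[O:8][CH2:7][C:1]1(O)O`. In this step a carbon-carbon bond forms, a carbon-oxygen bond forms, a carbon-carbon double bond becomes a single bond and a carbon-oxygen double bond becomes a single bond; the steps of its class, steps that start from two molecules, taken from a public data set and computed anew, all share this pattern of bonds between the same elements. Membership goes by the changing bonds and by which of them share an atom, not by what else the molecules bear; the largest member has 10 non-hydrogen atoms.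

What are the two molecules? One is a two-carbon alkene, `[CH2:7]=[C:1](O)O`: C1 bears two hydroxyl groups, and C7 is a bare methylene end. The other is acetamide, `C[C:2](N)=[O:8]`: C2 is the carbonyl carbon, with a methyl group and an amino group on it, and O8 is its carbonyl oxygen. Where do the new bonds go? C2 of the amide joins C1 of the alkene, and C2-C1 is a new bond. O8 joins C7, and O8-C7 is a new bond. C1-C7 drops to a single bond, and C2-O8 drops to a single bond. At the saddle point, C1, C7, O8 and C2 form a ring of four atoms. And what do you get? New in the product, `C[C@:2]1(N)[O:8][CH2:7][C:1]1(O)O`, is a four-membered ring of three carbons and one oxygen. C2 now bears the methyl group, the amino group, O8 and C1, and it is a stereocentre as drawn.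

Barriers from the separated molecules, in electronic energy, in the gas phase, on geometries optimised at B3LYP-D3(BJ)/def2-SVP. Between M06-2X/def2-TZVP and ωB97M-V/def2-TZVP this step's barrier moves by -1.1 kcal/mol: from 72.5 kcal/mol to 71.4 kcal/mol. Eight of ten of the 193 steps of its class computed alike show a move between -2.3 kcal/mol and -0.9 kcal/mol, with a median of -1.5 kcal/mol: this step lies inside that span. For a next step of this class computed alike, add the class's median to its barrier at M06-2X/def2-TZVP and allow 0.8 kcal/mol either way for the barrier at ωB97M-V/def2-TZVP: in the class itself that held for eight of ten or more of the steps. This step's own barriers, 72.5 kcal/mol at M06-2X/def2-TZVP and 71.4 kcal/mol at ωB97M-V/def2-TZVP, differ by 1.1 kcal/mol; adding the median gives 71.0 kcal/mol and leaves 0.4 kcal/mol: within the allowance. This step is itself among the 193 steps counted.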